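`F[C:3]([CH:7]=[CH2:6])=[CH2:5].NC(=O)[CH:4]=[CH2:1]`

Let us draw the ring in which the bonds change: C1, C4, C5, C3, C7, C6, and back to C1. At the saddle point these reacting atoms form a ring of six atoms, in the exo arrangement, with the diene part s-cis. The diene is `F[C:3]([CH:7]=[CH2:6])=[CH2:5]`, carrying fluorine on C3, and its partner is `NC(=O)[CH:4]=[CH2:1]`, with the amide group on C4. The product we write as `NC(=O)[C@@H:4]1[CH2:5][C:3](F)=[CH:7][CH2:6][CH2:1]1`.

We read the changes off the drawings. C6-C1 forms, and C5-C4 forms; those are the two new bonds. C6-C7 drops to a single bond, C3-C5 drops to a single bond, and C1-C4 drops to a single bond. C7-C3 rises to a double bond, so the fluorine ends up on a ring alkene carbon. The amide-bearing C4 is joined to C5, the methylene end next to the fluorinated carbon.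

Now we need an energy, and a convention for it: energies are given in electronic energy at B3LYP-D3(BJ)/def2-SVP in the gas phase, unless something else is named, and a barrier is counted from the separated molecules. How high is the climb at the level where the geometries were optimised? For this saddle point we write down a barrier of 11.9 kcal/mol in electronic energy above the separated molecules at B3LYP-D3(BJ)/def2-SVP in the gas phase. On the far side the cyclohexene comes with a reaction energy in electronic energy between the separate, relaxed molecules of the two sides at B3LYP-D3(BJ)/def2-SVP in the gas phase that comes to -46.7 kcal/mol.

The saddle point and the minima on both sides stay as optimised; every other level is a single point on them. What does each one say about the same step? We keep the name of the method and change the basis set, and the calculation returns a barrier of 11.3 kcal/mol in electronic energy above the separated molecules at B3LYP-D3(BJ)/6-31G(d)//B3LYP-D3(BJ)/def2-SVP in the gas phase. Against the starting level, going from B3LYP-D3(BJ)/def2-SVP to B3LYP-D3(BJ)/6-31G(d)//B3LYP-D3(BJ)/def2-SVP, in electronic energy in the gas phase, moves the barrier, counted from the separated molecules, by 0.6 kcal/mol, which counts as about the same.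

Next on the board is the other method with that same basis set. Here we obtain a barrier of 13.8 kcal/mol in electronic energy above the separated molecules at M06-2X/6-31G(d)//B3LYP-D3(BJ)/def2-SVP in the gas phase. Set beside our first entry, going from B3LYP-D3(BJ)/def2-SVP to M06-2X/6-31G(d)//B3LYP-D3(BJ)/def2-SVP, in electronic energy in the gas phase, raises the barrier, counted from the separated molecules, by 1.9 kcal/mol. The reaction side reads as a reaction energy in electronic energy between the separate, relaxed molecules of the two sides at M06-2X/6-31G(d)//B3LYP-D3(BJ)/def2-SVP in the gas phase that comes to -52.0 kcal/mol.

And with the triple-zeta basis set under that method? The single points yield a barrier of 16.9 kcal/mol in electronic energy above the separated molecules at M06-2X/def2-TZVP//B3LYP-D3(BJ)/def2-SVP in the gas phase. For the comparison with the geometry's own level, going from B3LYP-D3(BJ)/def2-SVP to M06-2X/def2-TZVP//B3LYP-D3(BJ)/def2-SVP, in electronic energy in the gas phase, raises the barrier, counted from the separated molecules, by 5.0 kcal/mol.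

One level remains, sharing its basis set with the optimisation. It comes out with a barrier of 15.7 kcal/mol in electronic energy above the separated molecules at ωB97X-D/def2-SVP//B3LYP-D3(BJ)/def2-SVP in the gas phase. As for the difference, going from B3LYP-D3(BJ)/def2-SVP to ωB97X-D/def2-SVP//B3LYP-D3(BJ)/def2-SVP, in electronic energy in the gas phase, raises the barrier, counted from the separated molecules, by 3.8 kcal/mol.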